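The question is which ring closures are open to `CC(=O)[N-]/[N+](C)=N/C(F)(F)F` and `C#CBr`, and how the two rival paths compare.

In `CC(=O)[N-:6]/[N+:2](C)=[N:3]/C(F)(F)F` three nitrogens form a chain, with the acetyl group on N6, a methyl group on N2 and the trifluoromethyl group on N3. N6 carries the formal negative charge and N2 the formal positive charge, and N2 is double-bonded to N3. In `Br[C:9]#[CH:1]` C9 carries the bromine and C1 the hydrogen, and the two carbons share a triple bond.

Each end of the nitrogen chain must bond to one alkyne carbon, and this can happen in two ways. Path 1 is `CC(=O)[N-:6]/[N+:2](C)=[N:3]/C(F)(F)F.Br[C:9]#[CH:1]>>CC(=O)[N:6]1[N:2](C)[N:3](C(F)(F)F)[CH:1]=[C:9]1Br`: N3-C1 forms and N6-C9 forms. Its product carries the bromine on the ring carbon bonded to N6. Path 2 is `CC(=O)[N-:6]/[N+:2](C)=[N:3]/C(F)(F)F.Br[C:9]#[CH:1]>>CC(=O)[N:6]1[N:2](C)[N:3](C(F)(F)F)[C:9](Br)=[CH:1]1`: N3-C9 forms and N6-C1 forms. Its product carries the bromine on the ring carbon bonded to N3. Both products hold a five-membered ring of N6, N2, N3, C1 and C9. In each, N3-N2 drops to a single bond, and the two alkyne carbons are drawn with a double bond between them.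

The forecaster reasoned that the bromine would polarise the triple bond and that C9 would attract a nucleophile while C1 would act as the donor end. The forecaster judged that N6 would remain a respectable nucleophile and that the trifluoromethyl group would make N3 the electron-poor end. The forecaster argued that path 1 would pair N6 with C9 and N3 with C1 as the matched arrangement. The forecaster thought that path 2 would be mismatched and would carry a raised barrier. The forecaster expected that path 1 would have the lower barrier.

Barriers are counted from the separated molecules; unless something else is named they are given in electronic energy, in the gas phase, at ωB97M-V/def2-TZVP//B3LYP-D3(BJ)/def2-SVP. The blind forecast that path 1 would have the lower barrier does not hold: the barrier in electronic energy above the separated molecules at ωB97M-V/def2-TZVP//B3LYP-D3(BJ)/def2-SVP in the gas phase on path 1, 15.1 kcal/mol, and that on path 2, 14.3 kcal/mol, are about the same. For the gap itself, the barrier in electronic energy above the separated molecules at ωB97M-V/def2-TZVP//B3LYP-D3(BJ)/def2-SVP in the gas phase of path 2 and that of path 1 lie 0.8 kcal/mol apart, which counts as about the same. Path 2 and path 1 lie too close to name a winner.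

The next question is what the two saddle points look like. At each transition state the reacting atoms form a ring of five atoms. Charges are IAO charges and bond orders are Wiberg bond orders in the IAO basis, at B3LYP-D3(BJ)/def2-SVP. The transition state is early in both paths. Of the two forming bonds on the first path, N6-C9 at the transition state of path 1, 2.34 Å, is longer than N3-C1, 2.07 Å. Turning to the second path, N6-C1 at the transition state of path 2, 2.10 Å, is shorter than N3-C9, 2.31 Å.

The charges at the two ends of the chain come next. On the acetyl-bearing nitrogen, the charge on N6 at the transition state of path 1, -0.23 e, is more negative than that at the transition state of path 2, -0.20 e. The trifluoromethyl-bearing nitrogen has -0.22 e on N3 at the transition state of path 1, set beside -0.24 e on N3 at the transition state of path 2.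

For the two products, the reaction energy in electronic energy between the separate, relaxed molecules of the two sides at ωB97M-V/def2-TZVP//B3LYP-D3(BJ)/def2-SVP in the gas phase on path 2, -68.9 kcal/mol, is lower than that on path 1, -67.7 kcal/mol. One further pair of barriers completes the comparison. The barrier in electronic energy above the separated molecules at B3LYP-D3(BJ)/def2-SVP in the gas phase on path 1, 8.0 kcal/mol, and that on path 2, 7.8 kcal/mol, are about the same.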